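Notes to self, diazo plus alkyne. Start with what is drawn. The diazo partner is `CC[C:1](C)=[N+:6]=[N-:4]`: C1 carries a methyl and an ethyl group, N6 sits next to it with the formal plus charge, and the terminal N4 carries the formal minus charge and no substituent. The alkyne is `FC(F)[C:2]#[CH:7]`: C2 carries the difluoromethyl group and C7 carries one hydrogen.

The ends of the diazo unit are C1 and N4, the ends of the triple bond are C2 and C7, and there are two ways to pair them. First pairing, the substituted carbon at carbon path: `CC[C:1](C)=[N+:6]=[N-:4].FC(F)[C:2]#[CH:7]>>CC[C@:1]1(C)[N:6]=[N:4][CH:7]=[C:2]1C(F)F`. Here C1-C2 forms and N4-C7 forms, and the difluoromethyl group lands on the ring carbon next to C1, in `CC[C@]1(C)N=NC=C1C(F)F`. Second pairing, the substituted carbon at nitrogen path: `CC[C:1](C)=[N+:6]=[N-:4].FC(F)[C:2]#[CH:7]>>CC[C@@:1]1(C)[N:6]=[N:4][C:2](C(F)F)=[CH:7]1`. Here C1-C7 forms and N4-C2 forms, and the group lands on the ring carbon next to N4, in `CC[C@:1]1(C)[CH:7]=[C:2](C(F)F)[N:4]=[N:6]1`. Each product is a ring of five atoms: C1, N6, N4 and the two alkyne carbons. In each, C1-N6 drops to a single bond and C2-C7 drops from a triple to a double bond.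

Which pairing should come with the lower barrier? The forecaster reasoned that C1 was the nucleophilic end of the diazo unit. It thought that the alkyl groups on C1 would push electron density toward it. The forecaster assumed that the difluoromethyl group would leave the alkyne somewhat electron-poor. It reasoned that the terminal carbon C7 would be the most electrophilic position of the alkyne. The forecaster argued that the best orbital match would pair C1 with C7 and N4 with C2. It thought that a bond from C1 to C2 would place substituents on adjacent ring atoms in the forming transition state. Bonding C1 to the bare C7 should avoid this, and the forecaster judged that N4 would tolerate the group on C2 easily. The forecaster reasoned that both effects would add in the same direction. It expected that the substituted carbon at nitrogen path would have the lower barrier.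

Unless something else is named, an energy here is an electronic energy at ωB97M-V/def2-TZVP on geometries from B3LYP-D3(BJ)/def2-SVP in the gas phase and a barrier is counted from the separated molecules. On the barriers, the blind forecast that the substituted carbon at nitrogen path would have the lower barrier does not hold: the barrier in electronic energy above the separated molecules at ωB97M-V/def2-TZVP//B3LYP-D3(BJ)/def2-SVP in the gas phase on the substituted carbon at nitrogen path, 8.0 kcal/mol, and that on the substituted carbon at carbon path, 7.9 kcal/mol, are about the same. Computed as a gap, the barrier in electronic energy above the separated molecules at ωB97M-V/def2-TZVP//B3LYP-D3(BJ)/def2-SVP in the gas phase of the substituted carbon at carbon path and that of the substituted carbon at nitrogen path lie 0.1 kcal/mol apart, which counts as about the same. For the verdict between the two, the substituted carbon at carbon path and the substituted carbon at nitrogen path lie too close to name a winner.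

Now the transition states. Bond orders are Wiberg bond orders in the IAO basis, at B3LYP-D3(BJ)/def2-SVP. In each one the reacting atoms form a ring of five atoms. On position along the path, the transition state is early in both paths. How far has each new bond come? Take the substituted carbon at carbon path in the calculation: C1-C2 has covered 25% of the way to its product bond order at the transition state of the substituted carbon at carbon path, and N4-C7 has covered 23% of the way to its product bond order. Side by side, C1-C2 and N4-C7 are about equally far along at the transition state of the substituted carbon at carbon path.

Then the other pairing: C1-C7 has covered 28% of the way to its product bond order at the transition state of the substituted carbon at nitrogen path, and N4-C2 has covered 19% of the way to its product bond order. Setting the two pairs of bonds beside each other, the mean share of their change in bond order that the two forming bonds have made at the transition state of the substituted carbon at nitrogen path, 24%, and that at the transition state of the substituted carbon at carbon path, 24%, are about the same. How evenly do the two bonds of a path move? The synchronicity at the transition state of the substituted carbon at carbon path, 0.96, is larger than that at the transition state of the substituted carbon at nitrogen path, 0.80.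

Now the product end of each path. The reaction energy in electronic energy between the separate, relaxed molecules of the two sides at ωB97M-V/def2-TZVP//B3LYP-D3(BJ)/def2-SVP in the gas phase on the substituted carbon at nitrogen path, -64.1 kcal/mol, and that on the substituted carbon at carbon path, -64.8 kcal/mol, are about the same. The calculation has a second pair of barriers to set beside the first: the barrier in electronic energy above the separated molecules at B3LYP-D3(BJ)/def2-SVP in the gas phase on the substituted carbon at carbon path, 3.6 kcal/mol, is lower than that on the substituted carbon at nitrogen path, 5.2 kcal/mol.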